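Exam question: the ketene `O=C=C(F)F` and the alkyne `C#CC(C)(C)C(C)=O` can close a ring in two ways, so which of the two ways has the lower barrier, and in what do their transition states differ?

Answer. The same starting structures feed both paths. In `O=[C:7]=[C:5](F)F`, C7 is the carbonyl carbon and C5 is the carbon that bears both fluorines. In `CC(=O)C(C)(C)[C:4]#[CH:2]`, C2 is the unsubstituted end of the triple bond and C4 is the substituted end. The side chain on C4, with its own carbonyl group and three methyl groups, takes part in neither new bond as drawn.

What differs between the paths is the alkyne carbon that meets the carbonyl carbon. On the unsubstituted carbon to carbonyl carbon path, `O=[C:7]=[C:5](F)F.CC(=O)C(C)(C)[C:4]#[CH:2]>>CC(=O)C(C)(C)[C:4]1=[CH:2][C:7](=O)[C:5]1(F)F`, C7-C2 and C5-C4 form. On the substituted carbon to carbonyl carbon path, `O=[C:7]=[C:5](F)F.CC(=O)C(C)(C)[C:4]#[CH:2]>>CC(=O)C(C)(C)[C:4]1=[CH:2][C:5](F)(F)[C:7]1=O`, C7-C4 and C5-C2 form. In `CC(=O)C(C)(C)[C:4]1=[CH:2][C:7](=O)[C:5]1(F)F` the carbon with the two fluorines is therefore bonded to the ring carbon that carries the side chain, and in `CC(=O)C(C)(C)[C:4]1=[CH:2][C:5](F)(F)[C:7]1=O` that ring carbon is bonded to the carbonyl carbon instead. On both paths C5-C7 drops to a single bond. C2-C4 is drawn triple in the alkyne and double in the product ring. Either product holds a four-membered ring.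

Three questions are open. Where along each path does the transition state lie? How high is each barrier? And which of the two new bonds has come further at each transition state?

By bond order is meant the Wiberg bond order in the IAO basis, by charge the IAO charge, at B3LYP-D3(BJ)/def2-SVP. For the place of the saddle points along the paths, the transition state is early in both paths.

The two product sides come next, ahead of the barriers. Here the level is ωB97M-V/def2-TZVP//B3LYP-D3(BJ)/def2-SVP in the gas phase, energies are told in electronic energy and a barrier is measured from the separated molecules, save where something else is named. The reaction energy in electronic energy between the separate, relaxed molecules of the two sides at ωB97M-V/def2-TZVP//B3LYP-D3(BJ)/def2-SVP in the gas phase on the unsubstituted carbon to carbonyl carbon path, -73.6 kcal/mol, and that on the substituted carbon to carbonyl carbon path, -73.6 kcal/mol, are about the same.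

Now the two transition states, each taken from the common starting structures: going from the unsubstituted carbon to carbonyl carbon path to the substituted carbon to carbonyl carbon path raises the barrier in electronic energy above the separated molecules at ωB97M-V/def2-TZVP//B3LYP-D3(BJ)/def2-SVP in the gas phase by 1.7 kcal/mol, from 5.5 kcal/mol to 7.2 kcal/mol. On that gap, the unsubstituted carbon to carbonyl carbon path is favoured over the substituted carbon to carbonyl carbon path, of the paths computed.

What sets the two transition states apart? The new bonds come first. C7-C2 is further along than C5-C4 at the transition state of the unsubstituted carbon to carbonyl carbon path. The other ring closure has its own answer: at the transition state of the substituted carbon to carbonyl carbon path, C7-C4 is further along than C5-C2.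

How evenly do the two new bonds grow on each path? The synchronicity at the transition state of the unsubstituted carbon to carbonyl carbon path, 0.33, is smaller than that at the transition state of the substituted carbon to carbonyl carbon path, 0.43.

For the overall progress of the new bonds and for the two ketene carbons, the two paths are about the same in the mean share of their change in bond order that the two forming bonds have made, the charge on C5 and the charge on C7, all at the transition state.

The alkyne carbons are the next place to look. At the saddle point of the unsubstituted path they carry a charge of -0.20 e on C2 at the transition state of the unsubstituted carbon to carbonyl carbon path and a charge of 0.07 e on C4. At the saddle point of the substituted path, the same two atoms carry a charge of -0.14 e on C2 at the transition state of the substituted carbon to carbonyl carbon path and a charge of 0.02 e on C4.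

One further pair of barriers remains to be set beside the gap above: the barrier in electronic energy above the separated molecules at B3LYP-D3(BJ)/def2-SVP in the gas phase on the substituted carbon to carbonyl carbon path, 2.4 kcal/mol, is higher than that on the unsubstituted carbon to carbonyl carbon path, -0.8 kcal/mol.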